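`FC(F)(F)[C:1]([CH:5]=[C:8]=[O:4])=[O:10].C1C[C:7](=[O:2])C1>>FC(F)(F)[C:1]1=[CH:5][C:8](=[O:4])[O:2][C:7]2(CCC2)[O:10]1`

`COC(OC)[C:1](=[O:10])[CH:5]=[C:8]=[O:4].C1C[C:7](=[O:2])C1>>COC(OC)[C:1]1=[CH:5][C:8](=[O:4])[O:2][C:7]2(CCC2)[O:10]1`

The pair shown is made of two reactions of a single class: from left to right as drawn, a [4+2] cycloaddition of an alpha-oxoketene with a carbonyl compound to a 1,3-dioxin-4-one each time.

The single change between the two structures is the group on C1: the trifluoromethyl member carries a trifluoromethyl group there, and the dimethoxymethyl member a dimethoxymethyl group, a carbon bearing two methoxy groups and one hydrogen. On the left-hand side of each reaction stand two molecules, an alpha-oxoketene and cyclobutanone. In the alpha-oxoketene, C1 is a ketone carbon, double-bonded to O10 and single-bonded to C5, and C5 is joined to the ketene carbon C8, which carries O4. In cyclobutanone, the carbonyl carbon C7 is double-bonded to O2. On the right-hand side of each reaction stands one molecule, in which C1, C5, C8, O2, C7 and O10 make up a six-membered ring. C7 is also part of the four-membered carbon ring, so the two rings share that atom. Two bonds are new in both reactions: O10-C7 forms, and C8-O2 forms. Three drawn double bonds are gone: O10-C1 drops to a single bond, C5-C8 drops to a single bond, and C7-O2 drops to a single bond. C1-C5 rises to a double bond. On both sides the changed group sits directly on C1, an atom whose bonds change, and it is two bonds from O10 and from C5.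

The four numbers rest on the structures optimised in the gas phase; which member has the lower, that is the more negative, reaction energy is said only for differences above 1.0 kcal/mol; the reaction energies compared are electronic ones, from the single level B3LYP-D3(BJ)/def2-SVP; right-hand side less left-hand side, taken between the separate, relaxed molecules of the two sides: that is either member's reaction energy.

For the reaction energy in the gas phase the calculation returns -29.9 kcal/mol for the trifluoromethyl member and -27.2 kcal/mol for the dimethoxymethyl member; the two differ by 2.7 kcal/mol, with the trifluoromethyl member the lower.

The reaction energies in a conductor-like polarizable continuum model of toluene are -28.4 kcal/mol (the trifluoromethyl member) and -26.4 kcal/mol (the dimethoxymethyl member): the trifluoromethyl member is lower in reaction energy by 2.0 kcal/mol.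

Run the dimethoxymethyl member's reaction forwards and the trifluoromethyl member's backwards, on paper: the energy of that exchange is the dimethoxymethyl member's reaction energy less the trifluoromethyl member's.

Between the gas phase and the conductor-like model of toluene the shifts in reaction energy are +1.5 kcal/mol for the trifluoromethyl member, +0.8 kcal/mol for the dimethoxymethyl member; with its sign, the difference is +2.7 kcal/mol before and +2.0 kcal/mol after the change, 0.7 kcal/mol apart.

For 824 pairs from 468 reactions of the class, the median shift of a reaction energy is 0.9 kcal/mol in size, the median change of a difference 0.3 kcal/mol; eight in ten differences change by 0.6 kcal/mol or less; for the 551 pairs that can be ranked in the gas phase, the ranking in the conductor-like model of toluene is the same in 524, reversed in none and too close to call in 27; this pair was itself counted.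

If the pair is a new one of this class, the difference in the gas phase is kept as the estimate in the conductor-like model of toluene, with 0.6 kcal/mol either way covering eight cases out of ten; the ranking is kept in 524 of 551 ranked pairs; single reaction energies are shifted at least twice as much, 0.9 kcal/mol against 0.3 kcal/mol in the median; agreement between the two settings is counted; the accuracy of the continuum model is a separate matter.

For this pair the rule is off by 0.7 kcal/mol, a miss outside the 0.6 kcal/mol that covers eight pairs in ten; in the gas phase as in the conductor-like model of toluene, the lower reaction energy belongs to the trifluoromethyl member.

How often such an estimate holds was counted on some computed cases of the class; for further cases it may hold less often.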